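What could a forecaster see here, and what stayed out of sight? In view were the structures and the bonds that change: `CC[S@:7]([CH2:2][CH3:5])=[N:6]C(=O)c1ccc(Cl)cc1>>[CH2:5]=[CH2:2].CC[S:7][NH:6]C(=O)c1ccc(Cl)cc1`. Out of sight was every energy and every distance along the path. As drawn, from left to right, this step is a syn elimination of a sulfilimine over five centres, the nitrogen taking the beta hydrogen, giving an alkene and a sulfenamide. Reading the drawing, S7 carries two ethyl groups and a double bond to N6, and N6 carries an acyl group with a para-chlorophenyl ring. H5 must leave C5 for N6, C2-S7 breaks, S7-N6 drops to a single bond, and C5-C2 rises to a double bond.

The forecaster reasoned that the nitrogen would be basic enough to pull the hydrogen. The forecaster pictured H5 midway between C5 and N6, with the two distances equal. The forecaster argued that C2-S7 would have to be substantially broken for the alkene to develop, and it concluded that the transition state should be central. The forecaster thought that eliminations of this type would run on mild heating. The forecaster reasoned that the acyl group should blunt the basicity of the nitrogen, and it judged that this deactivated base should push the barrier up somewhat.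

What has to be known before any of this can be tested? A true saddle point must lie between the two sides, and the calculation finds one, with a single imaginary frequency of 1136i cm-1. What moves in that mode? Of the stretching of the three forming and breaking bonds in the imaginary mode, H5-N6 makes up 53%. Of the stretching of the three forming and breaking bonds in the imaginary mode, H5-C5 makes up 46%. Of the stretching of the three forming and breaking bonds in the imaginary mode, C2-S7 makes up 0%. The optimised structure has an angle H5-C5-C2-S7 of 0° at the transition state.

Now the distances, one bond at a time. The path opens with an H5-C5 distance of 1.10 Å at the reactant end of the path. The saddle point then has an H5-C5 distance of 1.31 Å at the transition state, and the forecast of 1.35 Å for H5-C5 turned out 0.04 Å too long, which counts as a hit. The nitrogen side is anchored by an H5-N6 distance of 1.02 Å at the product end of the path. Turning to the saddle point, the geometry holds an H5-N6 distance of 1.39 Å at the transition state; the forecast of 1.35 Å for H5-N6 turned out 0.04 Å too short, which counts as a hit. What of the carbon-sulfur bond? It opens with a C2-S7 distance of 1.85 Å at the reactant end of the path, and the saddle point stretches this to a C2-S7 distance of 2.41 Å at the transition state.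

Distances alone leave open how far each bond has come, and for that a measure is needed: by bond order is meant the Wiberg bond order in the IAO basis, by charge the IAO charge, at B3LYP-D3(BJ)/def2-SVP. The saddle point shows H5-N6 with a bond order of 0.39 at the transition state, H5-C5 with a bond order of 0.51 and C2-S7 with a bond order of 0.43. The carbon pair of the departing ethylene has C5-C2 with a bond order of 1.38. Measured against the ends of the path, H5-N6 has covered 44% of the way to its product bond order. For the bond being given up, H5-C5 has covered 47% of the way to its product bond order. At the sulfur, C2-S7 has covered 52% of the way to its product bond order. On average the three forming and breaking bonds stand at 48% of their change in bond order, with a synchronicity of 0.96 at the transition state. On the look of the whole structure, the blind forecast that the transition state would be central holds: the saddle point is central. Along the path the bonds change in one stage.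

Where does the charge go meanwhile? The path opens with S7 with a charge of 0.86 e at the reactant end of the path, and the saddle point has S7 with a charge of 0.51 e at the transition state. At the nitrogen, the opening value is N6 with a charge of -0.69 e at the reactant end of the path, and the saddle point has N6 with a charge of -0.56 e at the transition state.

Only the energies remain, and the level is ωB97X-D/def2-SVP//B3LYP-D3(BJ)/def2-SVP in the gas phase, the energies are given in free energy (harmonic, 1 atm) and a barrier is counted from the reactant at its lowest located minimum, unless something else is named. How do the two sides compare? The step comes out with a reaction energy that comes to -11.2 kcal/mol in free energy (harmonic, 1 atm) between the separate, relaxed molecules of the two sides at ωB97X-D/def2-SVP//B3LYP-D3(BJ)/def2-SVP in the gas phase. And how high is the pass between them? The barrier in free energy (harmonic, 1 atm) above the reactant at its lowest located minimum in the gas phase, always with the saddle point and the minima on both sides as optimised at B3LYP-D3(BJ)/def2-SVP, comes to 22.1 kcal/mol at B3LYP-D3(BJ)/def2-SVP, 31.0 kcal/mol at M06-2X/def2-TZVP, 28.5 kcal/mol at PBE0-D3(BJ)/def2-TZVP, 28.3 kcal/mol at ωB97X-D/6-311+G(d,p) and 26.7 kcal/mol at ωB97X-D/def2-SVP. The blind forecast of 29.0 kcal/mol for the barrier in free energy (harmonic, 1 atm) above the reactant at its lowest located minimum at ωB97X-D/def2-SVP//B3LYP-D3(BJ)/def2-SVP in the gas phase turned out 2.3 kcal/mol too high.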